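Look at the step below and ask yourself one thing: of the bond that breaks and the bond that forms, which one moves first? Here is the reaction as drawn: `CC(C)[C:1](C(C)C)=[CH:3][CH2:2][N:4]=[N+:6]=[N-:7]>>CC(C)[C:1](C(C)C)([CH:3]=[CH2:2])[N:7]=[N+:6]=[N-:4]`.

As drawn, from left to right, this step is a [3,3]-sigmatropic shift of an allylic azide (Winstein rearrangement).

Read the left side with me. C2 is a methylene carbon that carries the azide chain through N4, and the chain runs on through N6 to the terminal N7. C2 is joined to C3, and C3 is double-bonded to C1, which bears two isopropyl groups. Now read the right side. The chain hangs on C1 through N7, and N4 is the terminal atom. What has to happen? N7-C1 forms and N4-C2 breaks. C2-C3 rises to a double bond, and C3-C1 drops to a single bond. How far has each of the two main bonds come at the transition state, and how high is that point?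

You begin with the lengths. The reactant holds N4-C2 at 1.49 Å at the reactant end of the path, and the product holds N7-C1 at 1.52 Å at the product end of the path. Between them the calculation locates a structure with N7-C1 at 2.20 Å and N4-C2 at 2.19 Å at the transition state.

Do those lengths tell you how far each bond has come? You need bond orders for that. A word on terms: by bond order is meant the Wiberg bond order in the IAO basis, by charge the IAO charge, at B3LYP-D3(BJ)/def2-SVP. The forming bond shows an N7-C1 bond order of 0.30 at the transition state, and the breaking bond shows an N4-C2 bond order of 0.31. N7-C1 stands at 33% of its change in bond order, and N4-C2 stands at 67% of its change in bond order.

Back to the opening question: which one moves first? Along the path N4-C2 changes before N7-C1.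

Where does this structure lie between the two ends? On average the two forming and breaking bonds stand at 50% of their change in bond order at the transition state, and this is a central transition state. Is there a stop on the way? The path runs in one stage.

And the azide chain, drawn with two double bonds on either side? Its computed structure has an N6-N7 bond order of 1.90 at the transition state and an N4-N6 bond order of 1.92. Does charge shift along the chain? The terminal atom N7 has -0.21 e on N7 at the reactant end of the path and then -0.34 e on N7 at the transition state. At the other end, N4 has -0.30 e on N4 at the reactant end of the path and then -0.31 e on N4 at the transition state.

How high is the climb? For the energies, barriers are counted from the minimum at the reactant end of the path; unless something else is named they are given in electronic energy, in the gas phase, at ωB97M-V/def2-TZVP//B3LYP-D3(BJ)/def2-SVP. The calculation gives a 24.1 kcal/mol barrier in electronic energy above the minimum at the reactant end of the path at ωB97M-V/def2-TZVP//B3LYP-D3(BJ)/def2-SVP in the gas phase.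

And where does the step end? It closes with a 2.6 kcal/mol reaction energy in electronic energy between the minima at the two ends of the path at ωB97M-V/def2-TZVP//B3LYP-D3(BJ)/def2-SVP in the gas phase.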